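Look at what the forecaster had in front of it, and at what it lacked. It had the drawn structures, the list of bonds that change, the level of theory and the medium, and it had no number from the calculation at all. You start from the same place, so here is the step as drawn: `C[NH:5][C:1](C)(N)[NH:3][CH3:9]>>[H]/[N:3]=[C:1](\C)N.C[NH:5][CH3:9]`.

What can you read off this? C1 carries a methyl group, an amino group and two methylamino nitrogens, N3 and N5. Each of those two nitrogens bears a methyl group of its own, and the one on N3 is labelled C9. On the right of the arrow, C9 sits on N5 in a separate small molecule, `C[NH:5][CH3:9]`. The other fragment, `[H]/[N:3]=[C:1](\C)N`, has a double bond between C1 and N3. So the list is short: C9-N5 forms, C9-N3 breaks, C1-N5 breaks, and C1-N3 rises to a double bond. All of this belongs to one step.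

How would you reason from there with no computer at hand? The forecaster pictured a methyl group handed from N3 to N5 across C1, with C1, N3, C9 and N5 closed into a ring of four atoms. It reasoned that the methyl carbon in this ring would be denied the linear backside arrangement it would prefer. The forecaster thought that the loosening of C1-N5 would add to the cost and bring no relief. It reasoned that the free amino group would help C1-N5 to break, but it judged that nothing special would lower the price of the bridging methyl. The forecaster concluded that this price would set the barrier. It expected C9-N5 and C9-N3 to stretch alike in a symmetric transfer, and it expected a transition state lying centrally along the path.

Now turn to the calculation, and begin with the convention for its energies. The level is ωB97M-V/def2-TZVP//B3LYP-D3(BJ)/def2-SVP in the gas phase and the energies are given in electronic energy, unless something else is named; a barrier is counted from the minimum at the reactant end of the path.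

How high is the climb? Keeping the structures of the saddle point and of the minima on both sides as B3LYP-D3(BJ)/def2-SVP gave them, the barrier in electronic energy above the minimum at the reactant end of the path in the gas phase is 82.0 kcal/mol at B3LYP-D3(BJ)/def2-SVP, 86.8 kcal/mol at M06-2X/def2-TZVP and 84.6 kcal/mol at ωB97M-V/def2-TZVP. The blind forecast of 54.0 kcal/mol for the barrier in electronic energy above the minimum at the reactant end of the path at ωB97M-V/def2-TZVP//B3LYP-D3(BJ)/def2-SVP in the gas phase came out 30.6 kcal/mol too low.

And what is the balance of the whole step? Set the two ends against each other and you get a reaction energy in electronic energy between the minima at the two ends of the path at ωB97M-V/def2-TZVP//B3LYP-D3(BJ)/def2-SVP in the gas phase that comes to -1.0 kcal/mol.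

Next, the geometry. Take the bond that the methyl carbon leaves, which runs from C9-N3 measuring 1.46 Å at the reactant end of the path to C9-N3 measuring 2.25 Å at the transition state. The forecast of 2.05 Å for C9-N3 came out 0.20 Å too short.

What about the bond that the methyl carbon is making? For this one the optimised structures have C9-N5 measuring 1.45 Å at the product end of the path and C9-N5 measuring 2.00 Å at the transition state. The forecast of 2.05 Å for C9-N5 came out 0.05 Å too long, which counts as a hit.

That leaves the link between N5 and the central carbon, which runs from C1-N5 measuring 1.47 Å at the reactant end of the path to C1-N5 measuring 1.53 Å at the transition state.

What does the motion across the barrier look like? The crossing comes with a single imaginary frequency of 596i cm-1. Of the stretching of the three forming and breaking bonds in the imaginary mode, C9-N5 makes up 56%, and of the stretching of the three forming and breaking bonds in the imaginary mode, C9-N3 makes up 37%. For the remaining bond, of the stretching of the three forming and breaking bonds in the imaginary mode, C1-N5 makes up 7%.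

Now you need a measure of bonding as well as of distance. The bond orders are of Wiberg's kind, in the IAO basis and the charges are IAO charges, at B3LYP-D3(BJ)/def2-SVP.

Look at the two nitrogens. The calculation assigns a charge of -0.41 e on N3 at the reactant end of the path and a charge of -0.65 e on N3 at the transition state. Its companion shows a charge of -0.41 e on N5 at the reactant end of the path and a charge of -0.23 e on N5 at the transition state.

Which bond orders go with these charges? Around the methyl carbon you find a C9-N5 bond order of 0.49 and a C9-N3 bond order of 0.45. Around the central carbon you find a C1-N5 bond order of 0.83 and a C1-N3 bond order of 1.13.

So how far has each bond come on its way? C9-N5 has covered 47% of the way to its product bond order, and C9-N3 has covered 56% of the way to its product bond order. For the third bond, C1-N5 has covered 13% of the way to its product bond order. The three forming and breaking bonds have made 39% of their change in bond order on average. The blind forecast that the transition state would be central does not hold: the saddle point is early.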